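Look at what sits on the reacting atoms of `C/[N:4]=[CH:2]/[O:6][c:7]1ccc(F)cn1>>C[N:4]([CH:2]=[O:6])[c:7]1ccc(F)cn1`: a methyl group on N4, one hydrogen on C2, and on O6 a pyridine ring, bonded through C7. The step drawn here, read from left to right, is a Chapman rearrangement. What do you have on the left? An imidate: N4 is double-bonded to C2, and C2 carries O6 through a single bond. And on the right? A formamide: N4 carries three carbons, namely the methyl carbon, C2 and C7, and C2 is the carbonyl carbon, double-bonded to O6. Count the atoms on each side and you find two isomers, each drawn neutral. Which bond is new on the product side? C7-N4 forms, joining the ring carbon to the nitrogen of the chain. Which one is gone? C7-O6 breaks. Between the two atoms flanking C2, the drawing changes as well: O6-C2 rises to a double bond, and C2-N4 drops to a single bond. What about the ring? The pyridine ring has six atoms. C7 has the ring nitrogen as a direct neighbour, and the fluorine stands on the ring carbon para to C7. The energies are electronic, in the gas phase; each reaction energy is taken between the reactant and the product, each at its lowest located minimum; both levels are run on one set of geometries, from B3LYP-D3(BJ)/def2-SVP. From M06-2X/def2-TZVP to ωB97M-V/def2-TZVP this step's reaction energy goes from -21.0 kcal/mol to -21.6 kcal/mol: the reaction energy shifts by -0.6 kcal/mol. Among the 151 steps counted for this class, the shift has a median of -1.2 kcal/mol, eight of ten from -1.7 kcal/mol to -0.7 kcal/mol; this step, one of those counted, lies over that span. For a further step in this class, the estimate of the reaction energy at ωB97M-V/def2-TZVP is the value at M06-2X/def2-TZVP less 1.2 kcal/mol, usually to within 0.5 kcal/mol, that span's farthest reach from its median; such a margin covers the move from one level to the other and says nothing of the error left at the second. On this step: -21.0 kcal/mol less 1.2 kcal/mol gives -22.2 kcal/mol; the calculation at ωB97M-V/def2-TZVP has -21.6 kcal/mol; the two values lie 0.6 kcal/mol apart, outside the margin.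

How often such an estimate holds was counted on some computed cases of the class; for further cases it may hold less often.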